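`[H]/N=[C:4](\[CH:1]=[CH:6]/C)[NH:3]C`

In this step, what happens at the bonds N3-C6 and C1-C6, and what becomes of the barrier when two kinds of calculation are set side by side?

The two bonds to watch are N3-C6 and C1-C6, in this reaction: `[H]/N=[C:4](\[CH:1]=[CH:6]/C)[NH:3]C>>[H]/N=[C:4]1\[CH-:1][C@H:6](C)[N@@H+:3]1C`. The class of this step gathers steps that start from one molecule, drawn from a public data set and recomputed alike, in each of which, as here, a carbon-nitrogen bond forms and a carbon-carbon double bond becomes a single bond. For the class it counts which bonds change and which of them share an atom, nothing else in the molecule; no member has more than 10 non-hydrogen atoms.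

Let us read the drawing patiently. The reactant, `[H]/N=[C:4](\[CH:1]=[CH:6]/C)[NH:3]C`, is an open chain with no ring in it. C4 holds a double bond to an unlabelled nitrogen that carries one hydrogen, and single bonds to N3 and to C1. N3 carries one hydrogen and a methyl group. C1 carries one hydrogen and is double-bonded to C6, and C6 carries one hydrogen and a methyl group. N3 and C6 stand at the two ends of a chain that runs through C4 and C1.

Now the change: N3-C6 forms, and C1-C6 drops to a single bond. The product, `[H]/N=[C:4]1\[CH-:1][C@H:6](C)[N@@H+:3]1C`, holds a new four-membered ring of three carbons and one nitrogen. N3 now bears a positive formal charge and four bonds, to C4, C6, its methyl group and its hydrogen. C1 bears a negative formal charge and one hydrogen. C6 is now a stereocentre, and the drawing fixes a configuration at N3 as well.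

Geometries from B3LYP-D3(BJ)/def2-SVP; on them electronic energies in the gas phase, barriers from the minimum at the reactant end of the path. 61.7 kcal/mol at B3LYP-D3(BJ)/def2-SVP, 61.9 kcal/mol at ωB97M-V/def2-TZVP: this step's barrier moves by +0.2 kcal/mol between the two. Eight of ten of the 96 steps of its class computed alike show a move between -3.4 kcal/mol and +2.8 kcal/mol, with a median of -0.5 kcal/mol: this step lies inside that span. In the median the class hardly moves, by -0.5 kcal/mol: what matters is the allowance; take the barrier at B3LYP-D3(BJ)/def2-SVP of a next step computed alike and add the median of its class; the barrier at ωB97M-V/def2-TZVP should lie within 3.3 kcal/mol of that: eight of ten or more of the counted steps lay inside. Left as it stands, this step's 61.7 kcal/mol at B3LYP-D3(BJ)/def2-SVP lies 0.2 kcal/mol from its barrier at ωB97M-V/def2-TZVP; adding the median gives 61.2 kcal/mol and leaves 0.7 kcal/mol: within the allowance; here the barrier at B3LYP-D3(BJ)/def2-SVP taken as it is lies nearer than the sum. The 96 steps counted include this step.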